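`CC[C:4]#[N+:3][CH2-:8].CC(C)[C:9]#[CH:2]>>CC[C:4]1=[N:3][CH2:8][CH:2]=[C:9]1C(C)C`

`CC[C:4]#[N+:3][CH2-:8].Fc1ccc([C:9]#[CH:2])cc1>>CC[C:4]1=[N:3][CH2:8][CH:2]=[C:9]1c1ccc(F)cc1`

The two reactions drawn here belong to one class: read from left to right, each is a 1,3-dipolar cycloaddition of a nitrile ylide to an alkyne.

A single group separates the two drawings: C9 of the alkyne bears an isopropyl group in the isopropyl member and a 4-fluorophenyl group in the 4-fluorophenyl member. Everything else is common to both. The other molecule is the same nitrile ylide in each reaction. Its C4 carries an ethyl group and is triple-bonded to N3, which has a positive formal charge, and N3 is joined to C8, a methylene end with a negative formal charge. The alkyne is a terminal one, with a hydrogen on C2. Two bonds form in each reaction, C4-C9 and C8-C2, and none is drawn as breaking. C9-C2, a triple bond in the alkyne, is a double bond in the product, and the carbon-nitrogen triple bond of the ylide is a double bond there as well. The varied group sits directly on C9, an atom that takes on a new bond, and one atom away from C2. In the 4-fluorophenyl member the fluorine stands on the ring carbon para to the alkyne. Each product is an uncharged five-membered ring made of C4, N3, C8, C2 and C9.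

The numbers compared are electronic energies in the gas phase; one set of geometries, from B3LYP-D3(BJ)/def2-SVP, serves both levels; either member's barrier starts from the separated molecules; two barriers that lie 1.0 kcal/mol or less apart count as too close to call.

For the isopropyl member the barrier at M06-2X/def2-TZVP is 8.8 kcal/mol, for the 4-fluorophenyl member it is 7.6 kcal/mol: the two lie 1.2 kcal/mol apart, and the 4-fluorophenyl member has the lower barrier.

At ωB97M-V/def2-TZVP the calculation gives 8.2 kcal/mol for the isopropyl member and 7.0 kcal/mol for the 4-fluorophenyl member; the gap is 1.2 kcal/mol, and the lower barrier is the 4-fluorophenyl member's.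

With the change of level the isopropyl member's barrier moves by -0.6 kcal/mol and the 4-fluorophenyl member's by -0.6 kcal/mol; the gap, the 4-fluorophenyl member's barrier less the isopropyl member's, stays at -1.2 kcal/mol: unchanged to the tenth.

Across 218 counted pairs of 239 reactions in this class, a barrier's move has a median size of 0.4 kcal/mol, a gap's move one of 0.2 kcal/mol, and eight of ten gaps move by no more than 0.3 kcal/mol; where the gap is called at M06-2X/def2-TZVP, in 131 pairs, the order holds at ωB97M-V/def2-TZVP in 126, turns in none and is too close to call in 5; this pair is among those counted.

If a further pair of this class is in question, take the gap at M06-2X/def2-TZVP as the estimate of the gap at ωB97M-V/def2-TZVP, usually to within 0.3 kcal/mol; the barriers themselves move at least twice as far: 0.4 kcal/mol in the median against 0.2 kcal/mol; these numbers are on the change of level alone, not on how true either level is.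

This pair's gap moves by 0.0 kcal/mol, within the allowance of 0.3 kcal/mol; the pair's order holds: the 4-fluorophenyl member has the lower barrier at M06-2X/def2-TZVP and at ωB97M-V/def2-TZVP.

How often such an estimate holds was counted on some computed cases of the class; for further cases it may hold less often.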